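Which groups sit on the reacting atoms? I look at the drawing: `CC(C)/[CH:2]=[S+:4]/[O-:8].CN(C)C(=O)[CH:5]=[CH2:1]>>CC(C)[C@@H:2]1[S:4][O:8][CH2:1][C@H:5]1C(=O)N(C)C`. C2 carries an isopropyl group and one hydrogen. C2 is double-bonded to S4, and S4 carries O8. S4 has the formal positive charge and O8 the formal negative charge. On the other partner, C5 carries the dimethylamide group through its carbonyl carbon. C1 is the bare methylene end of the alkene.

As drawn, from left to right, this step is a 1,3-dipolar cycloaddition of a sulfine (a thiocarbonyl oxide) to an alkene.

Now I read the bonds. C2-C5 forms. O8-C1 forms. C2-S4 drops to a single bond, and C5-C1 drops to a single bond. A ring of five atoms closes: C2, S4, O8, C1 and C5. In the product, C2 keeps the isopropyl group and C5 keeps the dimethylamide group. S4 and O8 stay joined to each other. That is my reading of the structures, and I move on.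

How high should the climb be? The forecaster reasoned that the dimethylamide group is a weaker acceptor than an ester group. It reasoned that the nitrogen lone pair donates into the carbonyl. The alkene should then be only modestly activated. The barrier should sit above that of the ester case. The branched isopropyl group on C2 should raise it further.

What about the far end of the step? The forecaster reasoned that two pi bonds are traded for two sigma bonds, which should release a great deal of energy. It expected the weak sulfur-oxygen single bond in the ring to give some of that back. It also thought the sulfine would lose stabilisation from its delocalized charge.

I turn to the energies: what follows is electronic energy at ωB97M-V/def2-TZVP on geometries from B3LYP-D3(BJ)/def2-SVP in the gas phase wherever nothing else is named, with each barrier counted from the separated molecules. This step's numbers are for its exo transition state. The calculation gives a 17.8 kcal/mol barrier in electronic energy above the separated molecules at ωB97M-V/def2-TZVP//B3LYP-D3(BJ)/def2-SVP in the gas phase. The blind forecast of 17.0 kcal/mol for the barrier in electronic energy above the separated molecules at ωB97M-V/def2-TZVP//B3LYP-D3(BJ)/def2-SVP in the gas phase came out 0.8 kcal/mol too low, which counts as a hit.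

I go on through the kinds of energy for this same saddle point. Zero-point energy is the vibrational energy that a molecule keeps even at absolute zero. With it I get a 19.9 kcal/mol barrier in electronic energy with zero-point energy above the separated molecules at ωB97M-V/def2-TZVP//B3LYP-D3(BJ)/def2-SVP in the gas phase. Enthalpy brings me to a 19.0 kcal/mol barrier in enthalpy above the separated molecules at ωB97M-V/def2-TZVP//B3LYP-D3(BJ)/def2-SVP in the gas phase. Free energy is next, with a 34.3 kcal/mol barrier in free energy (harmonic, 1 atm) above the separated molecules at ωB97M-V/def2-TZVP//B3LYP-D3(BJ)/def2-SVP in the gas phase. The low modes get their own treatment in a 34.7 kcal/mol barrier in free energy (low modes after Grimme, 1 atm) above the separated molecules at ωB97M-V/def2-TZVP//B3LYP-D3(BJ)/def2-SVP in the gas phase. For the standard state, I set a 32.4 kcal/mol barrier in free energy (harmonic, 1 M) above the separated molecules at ωB97M-V/def2-TZVP//B3LYP-D3(BJ)/def2-SVP in the gas phase beside a 32.8 kcal/mol barrier in free energy (low modes after Grimme, 1 M) above the separated molecules at ωB97M-V/def2-TZVP//B3LYP-D3(BJ)/def2-SVP in the gas phase.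

Where does the step lead? The path has a reaction energy in electronic energy between the minima at the two ends of the path at ωB97M-V/def2-TZVP//B3LYP-D3(BJ)/def2-SVP in the gas phase that comes to -26.6 kcal/mol. The geometry level has a reaction energy in electronic energy between the minima at the two ends of the path at B3LYP-D3(BJ)/def2-SVP in the gas phase that comes to -32.1 kcal/mol. The two sides have a reaction energy in electronic energy between the separate, relaxed molecules of the two sides at ωB97M-V/def2-TZVP//B3LYP-D3(BJ)/def2-SVP in the gas phase that comes to -36.6 kcal/mol. The blind forecast of -24.0 kcal/mol for the reaction energy in electronic energy between the separate, relaxed molecules of the two sides at ωB97M-V/def2-TZVP//B3LYP-D3(BJ)/def2-SVP in the gas phase came out 12.6 kcal/mol too high.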